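The bonds to be made and broken are read off the labelled reaction `CN(C)C(=O)[C@:5]1(C)[CH2:6][O:8][C:9]1=O>>CN(C)C(=O)[C:5](C)=[CH2:6].O=[C:9]=[O:8]`. The step drawn here, read from left to right, is a loss of carbon dioxide from a beta-lactone ([2+2] cycloreversion to an alkene). The reactant, `CN(C)C(=O)[C@:5]1(C)[CH2:6][O:8][C:9]1=O`, holds a four-membered ring, a cyclic ester with one ring oxygen and one ring carbonyl group. In this ring the quaternary carbon C5 is bonded to the methylene carbon C6, C6 to the ring oxygen O8, O8 to the carbonyl carbon C9, and C9 back to C5. The product side has two molecules. One is `CN(C)C(=O)[C:5](C)=[CH2:6]`, an amide with a terminal methylene group on its carbon-carbon double bond; the other is carbon dioxide, `O=[C:9]=[O:8]`. Two bonds of the ring break: C5-C9 and C6-O8. No bond forms between atoms that are unbonded in the reactant. C5-C6 rises to a double bond, and this is the carbon-carbon double bond of the amide. O8-C9 rises to a double bond, and O8 and C9 end up in the carbon dioxide with the carbonyl oxygen of the ring. C5 carries a methyl group and the dimethylamide group, and it is drawn as a stereocentre in the reactant. On the product side, C5 is an alkene carbon and no longer a stereocentre. C6 bears two hydrogens and becomes the methylene end of the double bond. A single level serves throughout, B3LYP-D3(BJ)/def2-SVP in the gas phase, for geometries and harmonic frequencies too; for both reaction energies the reactant side's energy is taken off the product side's: a difference between the separate, relaxed molecules of the two sides; the class is one in which one molecule becomes two; each species counts as an ideal gas at 1 atm, 298.15 K. For this step the calculation gives a reaction energy of -9.7 kcal/mol in electronic energy and of -24.5 kcal/mol in free energy: its correction is -14.8 kcal/mol. -12.4 kcal/mol is the entropy term by itself: splitting one molecule into two trades vibration for translation and rotation; zero-point energy and thermal enthalpy make up the other -2.4 kcal/mol of the correction. Class aside, over 8,144 computed steps in which one molecule becomes two, none larger than 24 non-hydrogen atoms, around a median of -15.1 kcal/mol, four in five of the corrections lie from -17.1 kcal/mol to -13.3 kcal/mol; where no class is known, take 15.1 kcal/mol off the electronic reaction energy and keep a margin of 2.0 kcal/mol. That margin comes from the steps counted, most of which lose a small molecule, and does not hold for every class: many steps that split a molecule take off about 18 kcal/mol. Among 172 counted steps of this class the median correction is -13.4 kcal/mol; -14.3 kcal/mol to -13.1 kcal/mol holds four in five; this step lies under that range. The reaction energy in free energy of a further step of this class is estimated by its electronic reaction energy less 13.4 kcal/mol, the margin being 0.9 kcal/mol, that range's farthest reach from its median; it is the correction's spread that the margin measures: how accurate the reaction energy is at this level is another matter. On this step the coarser rule gives -24.8 kcal/mol against -24.5 kcal/mol computed: 0.3 kcal/mol apart, inside the coarser rule's margin of 2.0 kcal/mol. With the class's median instead, -9.7 kcal/mol less 13.4 kcal/mol makes -23.1 kcal/mol, 1.4 kcal/mol away from the computed -24.5 kcal/mol, outside the class's margin of 0.9 kcal/mol; on this step the rule by the count of molecules is the closer of the two.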